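Let us read what the drawing puts around the reacting atoms: `C1CCCCC1C[N:8]1CCC[C@@H](C(c2ccc(c(OC)c2)OC)=O)C1.[CH2:1](c1ccc(F)cc1)[Br:4]>>COc1ccc(C(=O)[C@@H]2CCC[N@+:8](CC3CCCCC3)([CH2:1]c3ccc(F)cc3)C2)cc1OC.[Br-:4]`. N8 sits in the ring of the substrate and carries three carbons: two ring carbons and the methylene of a cyclohexylmethyl group. One ring neighbour of N8 is a methylene joined to the ring carbon that bears the ketone, and the far side of that ketone is a dimethoxyphenyl ring. On the other partner, C1 is a methylene that carries Br4 and a phenyl ring with fluorine para to C1.

As drawn, the step is an SN2 attack on an alkyl halide by a tertiary amine.

So N8-C1 forms and C1-Br4 breaks, and both changing bonds meet at C1. In the product N8 bears four carbons and a formal positive charge, and Br4 stands alone as a bromide ion.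

What can we ask of this step? How long are the two bonds at the saddle point? Which partner hands charge to the other? What is the barrier?

We write the outer pictures on the board and take the calculated C1-Br4 at 1.96 Å at the path's start, then N8-C1 at 1.53 Å in the path's last minimum. Between them stands the saddle point, where the optimised structure has 2.03 Å for N8-C1 and 2.57 Å for C1-Br4 at the saddle point.

Now for the bonding at that saddle point, where GFN2-xTB provided both the charges and the Wiberg bond orders. We read N8-C1 with a bond order of 0.34 at the transition state and C1-Br4 with a bond order of 0.45.

What about the flow of charge between the partners? In the calculation, the substrate has given up charge at the transition state, and the fluorobenzyl bromide has taken up charge at the transition state.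

That leaves the height of the step.

Energies and coordinates come from OrbMol v2 (a neural network potential).

For the energy, numbers mean gas-phase electronic energy, measured from the complex of both partners, unless said otherwise. This step comes out with a 24.4 kcal/mol barrier. The path started from one initial conformer. The potential was built to copy ωB97M-V/def2-TZVPD.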